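Look at what hangs on the reacting atoms in `c1cc(/[CH:4]=[CH:5]/[CH2:9][B:3]2OCCO2)co1>>c1cc([C@H:4]([CH:5]=[CH2:9])[B:3]2OCCO2)co1`. C4 carries one hydrogen and a furan ring, joined through a ring carbon that has no bond to the ring oxygen. C5, the next carbon along the chain, carries one hydrogen besides its two carbon neighbours. C9 is a methylene carbon with two hydrogens, and it holds the boron. B3 has two oxygens as its other neighbours. Those two oxygens are tied to each other by a two-carbon bridge, which makes a five-membered ring of boron, oxygen, carbon, carbon and oxygen. As drawn, the reactant is a chain of three carbons, C4, C5 and C9, with the furan ring at one end and the boron at the other, and the double bond between C4 and C5 stands directly on the furan ring.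

As drawn, from left to right, this step is a 1,3-borotropic shift of an allylboron compound.

Now read the two sides of the arrow atom by atom. B3-C4 forms. B3-C9 breaks. C9-C5 rises to a double bond, and C5-C4 drops to a single bond. One bond forms and one bond breaks, and the two carbon-carbon links trade their order. Nothing enters and nothing leaves: reactant and product are isomers. The boron ring comes through intact, with both boron-oxygen bonds drawn the same on each side, and the furan ring is also the same on each side. No hydrogen changes its carbon: C4 and C5 keep one each, and C9 keeps two. Boron has three neighbours on both sides, two oxygens and one carbon, and that carbon is C9 on the left and C4 on the right. Neither side has a formal charge.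

In the product `[CH2:9]=[CH:5][C@H:4]([B:3]1OCCO1)c1ccoc1`, C4 holds four different groups: the furan ring, the boron, the vinyl group made up of C5 and C9, and its hydrogen. It is drawn as a stereocentre with one definite configuration, and the reactant has no such centre. C9 is now the terminal methylene of the vinyl group. The double bond, which stood directly on the furan ring on the left, is now separated from that ring by C4.

A bond's progress is the share made of its change in Wiberg bond order from end to end of the path; the energies, electronic, in the gas phase, at B3LYP-D3(BJ)/def2-SVP, count from the minimum at the reactant end of the path. This step's barrier is 43.1 kcal/mol and its reaction energy +6.6 kcal/mol. The saddle point has B3-C4 at 1.82 Å (bond order 0.50) and B3-C9 at 1.91 Å (bond order 0.45). At the saddle point the two forming and breaking bonds have come 54% of their way on the mean; its class, 135 steps computed alike, has a median of 54%, with eight of ten from 49% to 59%: this step lies inside that span. Up to a reaction energy of +4.5 kcal/mol, their median, these steps make up the less uphill half, with saddle points at a median of 52%; the other half at 54%: 2 points apart, the less uphill half the less far along, but step by step the tie is weak (a correlation of +0.49 between reaction energy and progress; under +0.50): in this class the two halves do not part clearly; this step is of the more uphill half. Its class beside two others computed alike, in the order of their median reaction energies; each gives that median and the median of how far the bonds have come at the saddle points: a 1,3-dipolar cycloaddition of a sulfine (a thiocarbonyl oxide) to an alkyne, 633 steps: -56.9 kcal/mol, 30%; a [4+2] cycloaddition of an alpha-oxoketene with a carbonyl compound to a 1,3-dioxin-4-one, 136 steps: -22.6 kcal/mol, 24%; this step's class, 135 steps: +4.5 kcal/mol, 54%. On a next step of this step's class allow for 5 points to either side of the class's median: eight of ten or more of its steps lie within that. At the more reliable ωB97M-V/def2-TZVP the median reaction energy for the 1,3-dipolar cycloaddition of a sulfine to an alkyne would be about -49 kcal/mol in place of -56.9 kcal/mol.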